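`C[C:4]([CH:5]=[CH2:3])=[CH2:6].C/[CH:2]=[CH:1]/C=O`

A methyl group sits on C4 of `C[C:4]([CH:5]=[CH2:3])=[CH2:6]`, and C3, C5 and C6 carry hydrogens alone. In `C/[CH:2]=[CH:1]/C=O` a formyl group sits on C1 and a methyl group on C2, on opposite sides of the C1-C2 double bond as drawn. The step as drawn is `C[C:4]([CH:5]=[CH2:3])=[CH2:6].C/[CH:2]=[CH:1]/C=O>>C[C:4]1=[CH:5][CH2:3][C@H:1](C=O)[C@@H:2](C)[CH2:6]1`.

The step drawn here, read from left to right, is a Diels-Alder reaction.

What are the molecules on each side? On the left stand isoprene, a chain of four carbons with two conjugated double bonds, C4-C6 and C3-C5, and crotonaldehyde, an aldehyde with a double bond next to its formyl carbon. On the right stands one molecule, `C[C:4]1=[CH:5][CH2:3][C@H:1](C=O)[C@@H:2](C)[CH2:6]1`, a cyclohexene with two methyl groups and a formyl group on its ring.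

Which bonds are new, and which change? C3-C1 forms and C6-C2 forms, and these two new bonds close the ring. C3-C5, C4-C6 and C1-C2 each drop to a single bond, and C5-C4 rises to a double bond.

What do the reacting atoms carry on the product side? C1 and C2 each hold one hydrogen and are stereocentres, with their configurations fixed in the drawing, and C3 and C6 are ring methylene carbons.

The geometries come from B3LYP-D3(BJ)/def2-SVP and stay the same at both levels; each reaction energy is taken between the separate, relaxed molecules of the two sides; electronic energies in the gas phase are used throughout.

The reaction energy of this step is -40.5 kcal/mol at M06-2X/def2-TZVP, -42.6 kcal/mol at ωB97M-V/def2-TZVP: a shift of -2.1 kcal/mol.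

Over 4,069 counted steps of this class, the shift has its median at -2.7 kcal/mol; -4.1 kcal/mol to -1.8 kcal/mol holds eight of ten; this step, one of those counted, lies inside that span.

With a further step of this class in hand, take 2.7 kcal/mol off the value at M06-2X/def2-TZVP, and the result estimates its reaction energy at ωB97M-V/def2-TZVP, give or take 1.4 kcal/mol (how far the span above reaches from its median); such a margin covers the move from one level to the other and says nothing of the error left at the second.

For this step the rule yields -40.5 kcal/mol less 2.7 kcal/mol, that is -43.2 kcal/mol; the calculation at ωB97M-V/def2-TZVP has -42.6 kcal/mol; 0.6 kcal/mol apart, inside the margin.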